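From `[CH2:1]=[S+:5][O-:4].FC(F)(F)[C:2]1=[CH:8]CCC1>>FC(F)(F)[C@:2]12CCC[C@H:8]1[CH2:1][S:5][O:4]2`, the bonds to make are C1-C8 and O4-C2. As drawn, from left to right, this step is a 1,3-dipolar cycloaddition of a sulfine (a thiocarbonyl oxide) to an alkene. The ring that holds the reacting double bond sits under the dipole's middle atom, and the group on that ring's reacting carbon points away from that atom. Nothing is cut outright: C1-S5 and C8-C2 each drop to a single bond. On the left stands the sulfine `[CH2:1]=[S+:5][O-:4]`, a chain of three atoms. C1 is a methylene end double-bonded to S5, and S5, with its formal positive charge, carries O4, with its formal negative charge. Beside it stands the alkene `FC(F)(F)[C:2]1=[CH:8]CCC1`, a five-membered carbon ring whose double bond runs between C2 and C8. C2 bears the trifluoromethyl group and has no hydrogen, while C8 bears one hydrogen. On the right stands a single neutral molecule, `FC(F)(F)[C@:2]12CCC[C@H:8]1[CH2:1][S:5][O:4]2`, with two five-membered rings that share C2-C8. The new ring runs C2, C8, C1, S5, O4 and back to C2. In it S5 has a carbon on one side and an oxygen on the other, with no formal charge. C2 now carries O4, the trifluoromethyl group and two ring carbons, and C8 carries C1, one hydrogen and two ring carbons. Both are drawn as stereocentres. The two levels differ in how the energy is computed, not in the structures: the geometries are those of B3LYP-D3(BJ)/def2-SVP; the comparison is of electronic energies in the gas phase; by reaction energy is meant the difference between the separate, relaxed molecules of the two sides. For this step the calculation gives a reaction energy of -39.4 kcal/mol at B3LYP/def2-SVP and of -48.1 kcal/mol at B3LYP-D3(BJ)/def2-SVP: a shift of -8.7 kcal/mol. Over 512 counted steps of this class, the median shift is -9.6 kcal/mol and eight of ten fall between -11.6 kcal/mol and -7.4 kcal/mol; this step, not one of those counted, lies inside that span. As to a further step of the class, the estimate of the reaction energy at B3LYP-D3(BJ)/def2-SVP is the value at B3LYP/def2-SVP less 9.6 kcal/mol; 2.2 kcal/mol is the margin, as far as that span reaches from the median; such a margin covers the move from one level to the other and says nothing of the error left at the second. For this step the rule yields -39.4 kcal/mol less 9.6 kcal/mol, that is -49.0 kcal/mol, against -48.1 kcal/mol at B3LYP-D3(BJ)/def2-SVP, a gap of 0.9 kcal/mol, inside the margin. The def2-SVP basis is too small for the bonds of oxidised sulfur. This step's reaction energy is better taken from ωB97M-V/def2-TZVP, which on the same geometries gives -38.5 kcal/mol.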